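Student: Can you walk me through this step, `C[C:5]#[N+:1][N-:3]/[C:4](C)=[N:8]/c1ccccn1>>C[c:5]1[n:1][n:3][c:4](C)[n:8]1-c1ccccn1`?

Tutor: Start with the groups as drawn. C5 carries a methyl group and a triple bond to N1, which bears the formal positive charge. N1 is joined to N3, which bears the formal negative charge. N3 is joined to C4, and C4 carries the second methyl group and a double bond to N8. N8 carries the pyridine ring.

The step drawn here, read from left to right, is a ring closure of an N-imidoyl nitrile imine to a 4H-1,2,4-triazole. C5-N8 is the one bond that forms, and the new five-membered ring holds C5, N1, N3, C4 and N8. In the ring as drawn, N3-C4 rises to a double bond and C4-N8 drops to a single bond, while C5-N1 goes from a triple to a double bond.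

Bond orders are Wiberg bond orders in the IAO basis and charges are IAO charges, at B3LYP-D3(BJ)/def2-SVP. So what can we ask of the transition state? How far apart are C5 and N8, and how much of their bond exists there? The optimised structure has C5-N8 at 2.48 Å at the transition state and a C5-N8 bond order of 0.17. C5-N8 has covered 11% of the way to its product bond order. And the other three bonds? Around the forming ring, the calculation finds an N3-C4 bond order of 1.23, a C5-N1 bond order of 2.29 and a C4-N8 bond order of 1.57. This is an early transition state, and the path has a single stage.

What charges do the two meeting atoms carry? The starting structure has a charge of 0.10 e on C5 at the reactant end of the path and a charge of -0.39 e on N8. The saddle point has a charge of 0.16 e on C5 at the transition state and a charge of -0.37 e on N8.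

How high is the climb? What follows is electronic energy at ωB97M-V/def2-TZVP on geometries from B3LYP-D3(BJ)/def2-SVP in the gas phase wherever nothing else is named, with each barrier counted from the minimum at the reactant end of the path. For this ring closure the calculation gives a 4.2 kcal/mol barrier at ωB97M-V/def2-TZVP//B3LYP-D3(BJ)/def2-SVP in the gas phase, in electronic energy, above the minimum at the reactant end of the path. And where does the step end? The finished ring has C5-N8 at 1.39 Å at the product end of the path. The step closes with a -56.8 kcal/mol reaction energy at ωB97M-V/def2-TZVP//B3LYP-D3(BJ)/def2-SVP in the gas phase, in electronic energy, between the minima at the two ends of the path.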